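Let us start with what the drawing shows. In `C[Si](C)(C)[CH:5]=[N+:6]=[N-:4]` the carbon C5 carries a trimethylsilyl group and one hydrogen, and it is joined to N6, which is joined in turn to the terminal N4. As drawn, N6 bears the positive formal charge and N4 the negative one. The partner is `C[C:8]1=[CH:9]C1`, a three-membered carbon ring with its double bond between C8 and C9. C8 bears a methyl group, C9 a hydrogen, and a methylene group links the two.

Now we look at the product, `C[Si](C)(C)[C@@H:5]1[N:6]=[N:4][C@@:8]2(C)C[C@@H:9]12`. Two bonds form: C5-C9 is a new bond, and N4-C8 is a new bond. C9-C8 drops to a single bond, and C5-N6 drops to a single bond as well. The silyl-bearing carbon ends up next to the unsubstituted ring carbon, and the terminal nitrogen ends up on the methyl-bearing one. At the saddle point the reacting atoms C5, N6, N4, C8 and C9 form a ring of five atoms.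

What we want to know next is how high this saddle point lies, and how the answer depends on the level we ask. We need a convention here: the level is B3LYP-D3(BJ)/def2-SVP in the gas phase and the energies are given in electronic energy, unless something else is named; a barrier is counted from the separated molecules. The saddle point and the minima on both sides were optimised at that level, and every other level is a single point on those geometries.

How does the barrier respond when we leave the geometry's own level? We take the levels one name after another. To begin, set against B3LYP-D3(BJ)/def2-SVP, PBE0-D3(BJ)/def2-SVP//B3LYP-D3(BJ)/def2-SVP moves the barrier, counted from the separated molecules, by 0.4 kcal/mol, which counts as about the same, both in electronic energy in the gas phase. With the next name, set against B3LYP-D3(BJ)/def2-SVP, ωB97X-D/def2-SVP//B3LYP-D3(BJ)/def2-SVP raises the barrier, counted from the separated molecules, by 3.3 kcal/mol, both in electronic energy in the gas phase. Keeping that name and changing the basis set, set against B3LYP-D3(BJ)/def2-SVP, ωB97X-D/def2-TZVP//B3LYP-D3(BJ)/def2-SVP raises the barrier, counted from the separated molecules, by 6.2 kcal/mol, both in electronic energy in the gas phase. And for the remaining level, set against B3LYP-D3(BJ)/def2-SVP, ωB97M-V/def2-TZVP//B3LYP-D3(BJ)/def2-SVP raises the barrier, counted from the separated molecules, by 4.2 kcal/mol, both in electronic energy in the gas phase.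

Now we write the barriers themselves on the board, in the same order. At the geometry's own level the calculation gives an 8.4 kcal/mol barrier in electronic energy above the separated molecules at B3LYP-D3(BJ)/def2-SVP in the gas phase. Beside it we put an 8.1 kcal/mol barrier in electronic energy above the separated molecules at PBE0-D3(BJ)/def2-SVP//B3LYP-D3(BJ)/def2-SVP in the gas phase. Then comes an 11.7 kcal/mol barrier in electronic energy above the separated molecules at ωB97X-D/def2-SVP//B3LYP-D3(BJ)/def2-SVP in the gas phase. Under that we note a 14.6 kcal/mol barrier in electronic energy above the separated molecules at ωB97X-D/def2-TZVP//B3LYP-D3(BJ)/def2-SVP in the gas phase. The closing entry is a 12.6 kcal/mol barrier in electronic energy above the separated molecules at ωB97M-V/def2-TZVP//B3LYP-D3(BJ)/def2-SVP in the gas phase.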